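How high is the barrier when this ring gives up carbon monoxide, and from where is that barrier counted?

Begin with the drawing: `COC(=O)[C:1]1=[C:3](c2ccccn2)[O:5][C:10](=[O:8])[C:2]1=[O:4]>>COC(=O)[C:1]([C:3](c1ccccn1)=[O:5])=[C:2]=[O:4].[C-:10]#[O+:8]`. The reactant holds a five-membered ring. C10 carries O8 and sits between the ring oxygen O5 and the ketone carbon C2, which carries O4. The methyl ester group sits on C1, next to C2, and the pyridyl group sits on C3, next to O5. As drawn, from left to right, this step is a loss of carbon monoxide from a furan-2,3-dione to an alpha-oxoketene. The two bonds that break are O5-C10 and C10-C2, so C10 leaves with O8 as carbon monoxide. C1-C3 drops to a single bond. O5-C3 rises to a double bond, C2-C1 rises to a double bond, and C10-O8 rises to a triple bond.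

From these structures, what would one expect? The forecaster reasoned that the ester group and the pyridyl ketone should stabilise the new ketene. It reasoned that the bonds to C10 would be weak. The forecaster argued that breaking two ring bonds in one transition state would still weigh against that help. For the overall energy, the forecaster judged that carbon monoxide and a conjugated ketene would be stable products. It still expected the bonds traded away to leave the step uphill in electronic energy.

Now to your question, taking the numbers patiently in turn. What follows is electronic energy at ωB97M-V/def2-TZVP on geometries from B3LYP-D3(BJ)/def2-SVP in the gas phase wherever nothing else is named, with each barrier counted from the reactant at its lowest located minimum. The saddle point stands at a barrier of 27.1 kcal/mol in electronic energy above the reactant at its lowest located minimum at ωB97M-V/def2-TZVP//B3LYP-D3(BJ)/def2-SVP in the gas phase. The blind forecast of 33.0 kcal/mol for the barrier in electronic energy above the reactant at its lowest located minimum at ωB97M-V/def2-TZVP//B3LYP-D3(BJ)/def2-SVP in the gas phase came out 5.9 kcal/mol too high. The count can also start at the end of the path itself, which gives a barrier of 27.1 kcal/mol in electronic energy above the minimum at the reactant end of the path at ωB97M-V/def2-TZVP//B3LYP-D3(BJ)/def2-SVP in the gas phase.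

Next, let the method vary while the structures stay put. Keeping the structures of the saddle point and of the minima on both sides as B3LYP-D3(BJ)/def2-SVP gave them, the barrier in electronic energy above the reactant at its lowest located minimum in the gas phase is 28.0 kcal/mol at B3LYP-D3(BJ)/def2-SVP, 27.0 kcal/mol at B3LYP/6-31G(d), 26.7 kcal/mol at M06-2X/6-311+G(d,p), 34.1 kcal/mol at PBE0-D3(BJ)/def2-SVP and 27.1 kcal/mol at ωB97M-V/def2-TZVP. Each of the other methods can then be compared in turn with the one that made the geometries. Set against B3LYP-D3(BJ)/def2-SVP, B3LYP/6-31G(d)//B3LYP-D3(BJ)/def2-SVP moves the barrier, counted from the reactant at its lowest located minimum, by 1.0 kcal/mol, which counts as about the same, both in electronic energy in the gas phase. For the second comparison, set against B3LYP-D3(BJ)/def2-SVP, M06-2X/6-311+G(d,p)//B3LYP-D3(BJ)/def2-SVP lowers the barrier, counted from the reactant at its lowest located minimum, by 1.3 kcal/mol, both in electronic energy in the gas phase. The third comparison is this one: set against B3LYP-D3(BJ)/def2-SVP, PBE0-D3(BJ)/def2-SVP//B3LYP-D3(BJ)/def2-SVP raises the barrier, counted from the reactant at its lowest located minimum, by 6.1 kcal/mol, both in electronic energy in the gas phase.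

The surroundings come last, with two solvents and two continuum models for each. Going from the gas phase to a conductor-like polarizable continuum model of acetonitrile at B3LYP-D3(BJ)/def2-SVP, in electronic energy, raises the barrier, counted from the reactant at its lowest located minimum, by 3.4 kcal/mol. In the same solvent, going from the gas phase to the SMD (solvation model based on density) continuum model of acetonitrile at B3LYP-D3(BJ)/def2-SVP, in electronic energy, raises the barrier, counted from the reactant at its lowest located minimum, by 4.8 kcal/mol. Turning to the second solvent, going from the gas phase to a conductor-like polarizable continuum model of toluene at B3LYP-D3(BJ)/def2-SVP, in electronic energy, raises the barrier, counted from the reactant at its lowest located minimum, by 1.8 kcal/mol. Going from the gas phase to the SMD (solvation model based on density) continuum model of toluene at B3LYP-D3(BJ)/def2-SVP, in electronic energy, raises the barrier, counted from the reactant at its lowest located minimum, by 3.2 kcal/mol.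

That leaves the place where the step leads. The step closes with a reaction energy of 9.0 kcal/mol in electronic energy between the minima at the two ends of the path at ωB97M-V/def2-TZVP//B3LYP-D3(BJ)/def2-SVP in the gas phase. The same ends show a reaction energy of 16.1 kcal/mol in electronic energy between the minima at the two ends of the path at B3LYP-D3(BJ)/def2-SVP in the gas phase. The calculation also gives a reaction energy of 11.0 kcal/mol in electronic energy between the separate, relaxed molecules of the two sides at ωB97M-V/def2-TZVP//B3LYP-D3(BJ)/def2-SVP in the gas phase. The blind forecast of 7.0 kcal/mol for the reaction energy in electronic energy between the separate, relaxed molecules of the two sides at ωB97M-V/def2-TZVP//B3LYP-D3(BJ)/def2-SVP in the gas phase came out 4.0 kcal/mol too low.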